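This case begins with what a reader of the structures alone has in hand. The forecaster saw the reactant, the product, the bonds that change, the level, the medium and the question put to it; it saw no number of the calculation, neither an energy nor a distance. The step as drawn is `Fc1cc(F)cc(/[N:9]=[CH:1]/[CH:2]=[N+:7]=[N-:6])c1>>Fc1cc(F)cc(-[n:9]2[n:6][n:7][cH:2][cH:1]2)c1`. As drawn, from left to right, this step is a ring closure of an alpha-diazoimine to a 1,2,3-triazole.

On the left side, N9 carries the difluorophenyl group and stands double-bonded to C1. C1 is joined to C2, and C2 carries the diazo group, with N7 as its inner nitrogen and N6 as its terminal one. On the right side N9 and N6 are bonded, and the chain has closed. The product holds a five-membered ring with the difluorophenyl group on one of its nitrogens. The one bond drawn as new is N9-N6.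

The forecaster reasoned that the lone pair on N9 would attack the terminal nitrogen N6. It reasoned that the positive charge on N7 should make N6 a decent electrophile. The forecaster expected the electrons of the chain to reorganise into the new ring. It argued that the closure should be strongly favoured, with an aromatic ring created and the high-energy diazo unit consumed. It thought the difluorophenyl group should weaken N9 as a nucleophile and raise the barrier a little, while conjugation with the forming ring should help the transition state. The forecaster concluded that these features should fix the barrier, and it guessed a figure for its height. It expected the forming N9-N6 bond to be still long at the transition state, and it guessed a length for that bond. That length should place the transition state on the early side of the path.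

The calculation now speaks to these points. The path runs in one stage. Energies are given in electronic energy at ωB97M-V/def2-TZVP//B3LYP-D3(BJ)/def2-SVP in the gas phase, unless something else is named, and a barrier is counted from the minimum at the reactant end of the path. The barrier in electronic energy above the minimum at the reactant end of the path in the gas phase, always with the saddle point and the minima on both sides as optimised at B3LYP-D3(BJ)/def2-SVP, comes to 7.7 kcal/mol at B3LYP-D3(BJ)/def2-SVP, 8.2 kcal/mol at B3LYP/6-31G(d), 7.4 kcal/mol at B3LYP-D3(BJ)/6-31G(d), 8.0 kcal/mol at PBE0-D3(BJ)/def2-SVP and 9.9 kcal/mol at ωB97M-V/def2-TZVP. The blind forecast of 13.0 kcal/mol for the barrier in electronic energy above the minimum at the reactant end of the path at ωB97M-V/def2-TZVP//B3LYP-D3(BJ)/def2-SVP in the gas phase lies 3.1 kcal/mol over the calculated value.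

Two continuum treatments of the surroundings come next. Going from the gas phase to the SMD (solvation model based on density) continuum model of toluene at B3LYP-D3(BJ)/def2-SVP, in electronic energy, moves the barrier, counted from the reactant at its lowest located minimum, by 0.3 kcal/mol, which counts as about the same. Going from the gas phase to the SMD (solvation model based on density) continuum model of acetonitrile at B3LYP-D3(BJ)/def2-SVP, in electronic energy, moves the barrier, counted from the reactant at its lowest located minimum, by 0.2 kcal/mol, which counts as about the same. Between the two ends of the path, the calculation has a reaction energy in electronic energy between the minima at the two ends of the path at ωB97M-V/def2-TZVP//B3LYP-D3(BJ)/def2-SVP in the gas phase that comes to -21.2 kcal/mol.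

The forming bond is the next question. The optimised structure has N9-N6 measuring 2.25 Å at the transition state. The forecast of 2.05 Å for N9-N6 is 0.20 Å shorter than the calculated value. The closed ring ends with N9-N6 measuring 1.36 Å at the product end of the path.

Bond orders are Wiberg bond orders in the IAO basis and charges are IAO charges, at B3LYP-D3(BJ)/def2-SVP. The saddle point structure carries an N9-N6 bond order of 0.32 at the transition state and an N9-C1 bond order of 1.62. Beside them stand a C1-C2 bond order of 1.26 and an N7-N6 bond order of 2.23. The charges on the two atoms of the new bond are the next matter. One end of that bond is N9 with a charge of -0.30 e at the reactant end of the path and N9 with a charge of -0.26 e at the transition state. The other end is N6 with a charge of -0.06 e at the reactant end of the path and N6 with a charge of -0.03 e at the transition state. N9-N6 stands at 22% of its change in bond order. As to where the saddle point lies along the path, the blind forecast that the transition state would be early holds: the saddle point is early.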